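Trust nothing that cannot be read off the structures. Begin at the reactant end of the path, with the bicyclic molecule on the left of this scheme, where every bond stands as drawn: `C[C:5]1=[C:11](C=O)[C@@H:8]2[CH:4]=[CH:9][C@H:1]1[C:6](=O)[O:2]2>>O=[C:6]=[O:2].C[c:5]1[cH:1][cH:9][cH:4][cH:8][c:11]1C=O`.

As drawn, from left to right, this step is a retro-Diels-Alder loss of carbon dioxide from the bicyclic adduct of a 2-pyrone and an alkyne.

What does the drawing itself vouch for? The reactant holds a six-membered carbon ring. C5 carries a methyl group, C11 carries a formyl group, and these two carbons share a double bond. C4 and C9 share the other double bond of the ring. C6 and O2 bridge the ring from C1 to C8, and C6 also carries a carbonyl oxygen. Two bonds must break: C1-C6 and C8-O2. The bridge then leaves as carbon dioxide, and O2-C6 rises to a double bond. What stays behind is a benzene ring, with the methyl group on C5 and the formyl group on C11. The two products together hold every atom of the reactant, and a sceptic may count them.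

The drawing ends there; the path itself must come from the calculation. For all that comes next, unless something else is named, an energy here is an electronic energy at B3LYP-D3(BJ)/def2-SVP in the gas phase, and a barrier is counted from the minimum at the reactant end of the path. Bond orders are Wiberg bond orders in the IAO basis and charges are IAO charges. Along the path the bonds change in one stage.

How long are C1-C6 and C8-O2, and what bond orders do they carry, on the way up? 23% into the stretch of the path in which the bonds change, the electronic energy at B3LYP-D3(BJ)/def2-SVP in the gas phase stands at 12.2 kcal/mol above the minimum at the reactant end of the path; C1-C6 is 1.67 Å long (bond order 0.75), C8-O2 is 1.80 Å long (0.61).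

Where, then, does the transition state lie? The transition state comes at 35% of the stretch of the path in which the bonds change.

And judged by the bonds themselves? Judged by how far the bond changes have come at the transition state, 39% on average (under 40% early, over 60% late), the transition state is early; the per cent of the stretch says where it lies on the way, which is another measure.

How high is the climb to that saddle point? The calculation finds a barrier in electronic energy above the minimum at the reactant end of the path at B3LYP-D3(BJ)/def2-SVP in the gas phase that comes to 14.2 kcal/mol. Beside it stands a barrier in electronic energy above the minimum at the reactant end of the path at ωB97M-V/def2-TZVP//B3LYP-D3(BJ)/def2-SVP in the gas phase that comes to 18.6 kcal/mol.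

Beyond the transition state, what is left of C1-C6 and C8-O2? 96% into the stretch of the path in which the bonds change, the electronic energy at B3LYP-D3(BJ)/def2-SVP in the gas phase stands at 22.8 kcal/mol below the minimum at the reactant end of the path; C1-C6 is 2.37 Å long (bond order 0.08), C8-O2 is 2.36 Å long (0.02).

The point at 96% of that stretch is not the path's end: its energy stands 28.0 kcal/mol above the minimum at the product end of the path. The calculation gives a reaction energy of -50.8 kcal/mol in electronic energy between the minima at the two ends of the path at B3LYP-D3(BJ)/def2-SVP in the gas phase.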